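Two bonds have to be made in `[CH:1]#[N+:6][O-:2].CC1(C)CC(C)(C)[C:5]1=[S:7]>>CC1(C)CC(C)(C)[C:5]12[O:2][N:6]=[CH:1][S:7]2`: C1-S7 and O2-C5. On the way, S7-C5 drops to a single bond and C1-N6 goes from a triple bond to a double bond. The product carries a new five-membered ring of C5, O2, N6, C1 and S7, joined at C5 to the four-membered carbon ring of `CC1(C)CC(C)(C)C1=S`.

In `[CH:1]#[N+:6][O-:2]`, C1 carries hydrogen. The second reaction takes the same partner `CC1(C)CC(C)(C)C1=S` and gives it `[O-:2][N+:6]#[C:1]Br`, where bromine stands on C1 in place of that hydrogen. Nothing else changes. The swapped group sits directly on C1, an atom that takes on a new bond. O2, the atom on the other new bond from this partner, is two bonds away from C1 through N6.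

As a chemist planning this pair, I have three questions. What does the swap do to the barrier? Does it show at C1-S7, on the atom that was changed? Does it reach O2-C5?

For the energies, here the level is ωB97M-V/def2-TZVP//B3LYP-D3(BJ)/def2-SVP in the gas phase, energies are told in electronic energy and a barrier is measured from the separated molecules, save where something else is named. In this pair, from the hydrogen member to the bromo member the barrier in electronic energy above the separated molecules at ωB97M-V/def2-TZVP//B3LYP-D3(BJ)/def2-SVP in the gas phase goes down by 3.0 kcal/mol, from 9.6 kcal/mol to 6.6 kcal/mol.

Now to the transition states, and to how far each bond has moved in them; by bond order is meant the Wiberg bond order in the IAO basis, by charge the IAO charge, at B3LYP-D3(BJ)/def2-SVP. Where on the path does each transition state stand? The transition state is early in both members.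

Then the bonds, one at a time. How far has C1-S7 come, with bromine on C1 in one member and hydrogen in the other? How far has O2-C5 come, two bonds away from the swap? And what charges sit on C1, O2, S7 and C5? The two members are about the same in the share of its change in bond order that C1-S7 has made, the share of its change in bond order that O2-C5 has made, the charge on C1, the charge on O2, the charge on S7 and the charge on C5, all at the transition state.

Where does each reaction end up? The reaction energy in electronic energy between the separate, relaxed molecules of the two sides at ωB97M-V/def2-TZVP//B3LYP-D3(BJ)/def2-SVP in the gas phase for the hydrogen member, -45.1 kcal/mol, is higher than that for the bromo member, -52.3 kcal/mol.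

A second pair of barrier numbers comes from the calculation behind the geometries: the barrier in electronic energy above the separated molecules at B3LYP-D3(BJ)/def2-SVP in the gas phase for the hydrogen member, 4.5 kcal/mol, is higher than that for the bromo member, 1.3 kcal/mol.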